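Both sides of this step carry the same bonds: the same pair of fused five-membered rings, the same aryl group and the same acetyl group on the same nitrogen. Here is the molecule: `[CH3:3][C:1]([NH:2][c:6]1[c:4]2sscc-2n(-c2c(OC)cc(OC)cc2)c1=O)=[O:7]`.

The motion is a turn about the carbon-nitrogen bond in an N-aryl amide. Take the two ends of that bond in turn. C1 holds the methyl carbon C3 and the carbonyl oxygen O7. N2 holds H2 and the ring carbon C6. C6 belongs to a lactam ring, where it sits between C4, shared with the sulfur-bearing ring, and the lactam carbonyl carbon. That second ring contains a sulfur-sulfur bond. The lactam nitrogen carries a phenyl ring with two methoxy groups, one beside the point of attachment and one across from it, and these lie several bonds away from the moving part.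

OrbMol v2 (a neural network potential) produced energies and coordinates. The drawing leaves several things open. Which group faces O7 at each end of the turn? How far round has the amide gone at the saddle point? Does C1-N2 stretch on the way up, and do C1-O7 and C1-C3 go along with it? Does N2 stay flat or fold into a pyramid? Does the lactam ring hold still relative to N2? What does the whole turn cost?

Begin with the two ends. At the start C6 stands on the side of O7, and at the end H2 does. Two torsions follow the turn. The dihedral angle O7-C1-N2-C6 is about 0° at the start, -62° in the transition state and about 175° at the end. At the saddle point the torsion O7-C1-N2-H2 comes to 63°; it is about 180° at the start and about 15° at the end. At the transition state C6 and H2 straddle the carbonyl plane and lean toward O7.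

Now the bonds of the amide. At the saddle point C1-N2 comes to 1.46 Å; it is 1.36 Å at the start and 1.38 Å at the end. C1-O7 passes from 1.22 Å through 1.20 Å at the saddle point to 1.21 Å. At the transition state C1-C3 stands at 1.50 Å; it is 1.51 Å at the start and 1.51 Å at the end. The nitrogen has its own story. The total of the bond angles around N2 moves from 360° through about 335° in the transition state to 358°. OrbMol v2 was fitted to ωB97M-V/def2-TZVPD. The lactam ring has a part in this too. C6-N2 turns as well on the way. At the transition state the twist about C6-N2 (zero when flat) comes to about 40°; it is about 0° at the start and about 50° at the end.

Last come the energies. Gas-phase electronic energy is meant, counted from the starting minimum. The turn takes a climb of 20.4 kcal/mol to the saddle point. The barrier comes from a single starting conformer. Counted from the start, the final form is 6.7 kcal/mol higher. The final form faces 13.7 kcal/mol for the reverse step. Only one of the two paths over the top was followed.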